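Which groups sit on or next to the reacting atoms? In `C/[C:6]([C:7](=O)O)=[CH:4]/[O:5]O>>C[C:6]#[CH:4].O=[C:7](O)[O:5]O`, C6 carries a methyl group and the carboxyl group, whose carbon is C7, and C4 carries one hydrogen and the hydroperoxy group, bonded through O5. What changes in this step is this: a carbon-oxygen bond forms, a carbon-carbon bond breaks, a carbon-oxygen bond breaks and a carbon-carbon double bond becomes a triple bond; the class of this step holds steps that start from one molecule, taken from a public data set and computed anew, that share one pattern of such changes with it. The sorting looks at the changing bonds and at which of them share an atom, at nothing beyond in the molecule; the members hold up to 10 non-hydrogen atoms.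

Which bonds change, and between which atoms? The reactant `C/[C:6](=[CH:4]/[O:5]O)[C:7](=O)O` is one molecule, a carboxylic acid and a hydroperoxide at once, with the chain C7, C6, C4, O5 running through it. The two ends of that chain, C7 and O5, are unbonded as drawn. C7-O5 forms between them. C7-C6 breaks, and C4-O5 breaks, and the one molecule comes apart into two. At the saddle point the reacting atoms form a ring of four atoms.

What is new in the products? In `[CH:4]#[C:6]C`, C6 and C4 share a triple bond; C6 bears the methyl group and C4 its hydrogen. In `O=[C:7](O)[O:5]O`, C7 bears O5 along with its doubly bonded oxygen and its hydroxyl group, and O5 bears C7 in place of C4.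

Barriers from the minimum at the reactant end of the path, in electronic energy, in the gas phase, on geometries optimised at B3LYP-D3(BJ)/def2-SVP. At M06-2X/def2-TZVP this step's barrier is 85.4 kcal/mol, at ωB97M-V/def2-TZVP 83.5 kcal/mol: a move by -1.9 kcal/mol. Among the 87 steps of its class computed alike the median move is -2.3 kcal/mol; between -3.5 kcal/mol and -1.5 kcal/mol lie eight of ten: this step lies inside that span. For a next step of this class computed alike, add the class's median to its barrier at M06-2X/def2-TZVP and allow 1.2 kcal/mol either way for the barrier at ωB97M-V/def2-TZVP: the sum lay that near in eight of ten or more of the steps counted. Taken as it is, this step's barrier at M06-2X/def2-TZVP misses the one at ωB97M-V/def2-TZVP by 1.9 kcal/mol; with the median added the sum reads 83.1 kcal/mol and misses by 0.4 kcal/mol: within the allowance. This step is one of the 87 steps counted.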